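The question: for the step `C[C:4]#[N+:8][S-:1].COC(=O)[C:5](SC)=[CH2:3]>>COC(=O)[C@@:5]1(SC)[S:1][N:8]=[C:4](C)[CH2:3]1`, which bonds have to change, and how high is its barrier?

C4-C3 and S1-C5 are the two bonds to be made. None of the bonds breaks as drawn, yet two others change: C4-N8 drops to a double bond from the triple bond of the reactant, and C3-C5 drops to a single bond from the double bond of the reactant.

One reactant, `C[C:4]#[N+:8][S-:1]`, is a nitrile sulfide: a chain of the methyl carbon, C4, N8 and S1, with a formal plus charge on N8 and a formal minus charge on S1. The other reactant, `[CH2:3]=[C:5](SC)C(=O)OC`, is an alkene with a methylene end, C3, and a second end, C5, that carries a methylthio group and a methyl ester group. The ends of the chain, C4 and S1, each take one new bond, and the two alkene carbons, C3 and C5, each take one as well. N8 stands between C4 and S1 and takes no new bond of its own. The alkene can meet the chain in two orientations, and the one drawn pairs C4 with the methylene end C3 and S1 with the substituted carbon C5.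

The product `COC(=O)[C@:5]1(SC)[CH2:3][C:4](C)=[N:8][S:1]1` is a five-membered ring of one sulfur, one nitrogen and three carbons, running S1, N8, C4, C3, C5 and back to S1. Three of these atoms come from the chain and two from the alkene. C4 keeps its methyl group and stands double-bonded to N8, C3 is a ring methylene, and C5 is a stereocentre bearing S1, C3, the methylthio group and the ester group. The formal charges of the chain are gone in the product. The step passes over one saddle point on its way from the two molecules to this ring.

Each number in a solvent rests on single points at the gas-phase geometries, in electronic energy at B3LYP-D3(BJ)/def2-SVP, and is set against the gas phase; the barrier is counted from the complex of the two partners; up to 0.5 kcal/mol counts as about the same. The calculation finds a barrier of 7.1 kcal/mol in the gas phase. The conductor-like model raises the barrier by 1.5 kcal/mol in acetonitrile and raises it by 0.7 kcal/mol in toluene. SMD raises the barrier by 1.6 kcal/mol in acetonitrile and raises it by 1.0 kcal/mol in toluene. Which of the two continuum models is used, the conductor-like one or SMD, moves the barrier by no more than 0.5 kcal/mol for either solvent. The charges are IAO charges.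

The labelled atoms are C4, N8 and S1 of the chain and C3 and C5 of the alkene, and at them C4-C3 forms, S1-C5 forms, C4-N8 drops to a double bond and C3-C5 drops to a single bond.

Signs aside, the labelled atoms bear about as much charge at the transition state as at the reactant end of the path. Take 100 steps computed alike whose labelled atoms bear about as much charge, signs aside, at the transition state: acetonitrile in the conductor-like model lowers the barrier in 51 of them, leaves it about the same in 33 and raises it in 16; this step is among the 16 with the higher barrier; in SMD acetonitrile raises this step's barrier.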